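Where along its path does the saddle point of this step lie, and where does that place it among the steps of its class?

In the labelled reactant `O=[C:7]1[C@@H:8]2C[C@@H](Oc3ccccc3)[C@@H:2]([CH:4]=[CH:9]2)[O:3]1`, C7 is a carbonyl carbon: it carries a doubly bonded oxygen, and its other two bonds go to the ring oxygen O3 and to the bridgehead carbon C8. O3 is the ester oxygen of this lactone and links C7 to the other bridgehead, C2. C2 bears one hydrogen, O3, the alkene carbon C4 and a ring carbon that holds the phenoxy group. The phenoxy group therefore sits next to a reacting atom, one carbon away from C2, and stands on none of the labelled atoms itself. C8 bears one hydrogen, C7, the alkene carbon C9 and a methylene carbon, and that methylene carbon is bonded to the phenoxy-bearing carbon. C4 and C9 each carry one hydrogen and no other substituent. Three bridges of two atoms each connect C2 and C8: C7 with O3, C4 with C9, and the methylene carbon with the phenoxy-bearing carbon. Any two of these bridges close a six-membered ring with the two bridgeheads. No atom of the reactant has a formal charge.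

The products as drawn are `O=[C:7]=[O:3]` and `c1ccc(O[C@@H]2C[CH:8]=[CH:9][CH:4]=[CH:2]2)cc1`.

As drawn, from left to right, this step is a retro-Diels-Alder loss of carbon dioxide from the bicyclic adduct of a 2-pyrone and an alkene.

Two bonds break: C8-C7 and C2-O3. The atom C7, its carbonyl oxygen and O3 leave as `O=[C:7]=[O:3]`, in which O3-C7 rises to a double bond. In the ring left behind, C8-C9 rises to a double bond, C4-C2 rises to a double bond, and C9-C4 drops to a single bond. The double bond of the reactant has thus moved, and the product ring of six carbons holds a diene running from C8 through C9 and C4 to C2. The methylene carbon stays bonded to C8, and the phenoxy-bearing carbon stays bonded to C2. These two ring atoms stand outside the diene, and the phenoxy group stays on its carbon from one end of the step to the other.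

At B3LYP-D3(BJ)/def2-SVP in the gas phase: electronic energies, counted from the minimum at the reactant end of the path; a bond's progress is the share made of its change in Wiberg bond order between the path's two ends. 32.4 kcal/mol is the barrier, -8.5 kcal/mol the reaction energy. The saddle point has C8-C7 at 1.78 Å (bond order 0.60) and C2-O3 at 2.19 Å (bond order 0.27). At the saddle point the two breaking bonds have come 53% of their way on the mean; its class, 246 steps computed alike, has a median of 54%, with eight of ten from 53% to 55%: this step lies at the lower edge of that span, within a point of its end. These steps split at their median reaction energy, -9.5 kcal/mol: the more downhill half has its saddle points at a median of 54%, the other half at 54%: within a point of each other: in this class the two halves do not part; this step is of the less downhill half. Three classes computed alike, in the order of their median reaction energies, each with that median and with the median of how far the bonds have come at its saddle points: 376 steps of the kind a retro-Diels-Alder loss of dinitrogen from the bicyclic adduct of an azine and an alkene: -35.3 kcal/mol, 39%; this step's own class, 246 steps: -9.5 kcal/mol, 54%; 162 steps of the kind a 1,3-shift of a silyl group from nitrogen to oxygen: +4.6 kcal/mol, 52%. Over the steps of this step's class the bond in C8-C7's place is the further along at the saddle point in 0 of every 100, the one in C2-O3's place in 100; in 0 the two are level or no call can be made; in this step C2-O3 is the further along. Eight of ten or more of the steps of this step's class keep within one point of its median; allow for as much on a next step of the class. This step's barrier is better taken from ωB97M-V/def2-TZVP, which on the same geometries gives 39.5 kcal/mol.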